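What sits on or next to the reacting atoms can be read off the drawing: `C=C/[CH:8]=[N+:5](/C)[O-:7].C[C:6](C(F)(F)F)=[O:4]>>C=C[C@@H:8]1[N:5](C)[O:7][C@@:6](C)(C(F)(F)F)[O:4]1`

As drawn, from left to right, this step is a 1,3-dipolar cycloaddition of a nitrone to a carbonyl group.

What does each partner bring? The nitrone on the left is an open chain. C8 carries one hydrogen and a vinyl group and is doubly bonded to N5. N5 carries a methyl group and O7, with a formal positive charge on N5 and a formal negative charge on O7. The other molecule is a ketone: C6 carries a methyl group and a trifluoromethyl group and is doubly bonded to O4.

What stands on the right? One neutral molecule, with a five-membered ring of two carbons, two oxygens and one nitrogen.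

Which bonds are new, and which are gone? C8-O4 forms, and O7-C6 forms. The two double bonds are gone: C8-N5 drops to a single bond, and O4-C6 drops to a single bond.

What do the atoms of the ring carry now? N5 has three single bonds, to C8, O7 and its methyl group. C8 and C6 are each bonded to four different groups, and the product is drawn with one defined configuration at each.

The energies are electronic, in the gas phase; both levels are run on one set of geometries, from B3LYP-D3(BJ)/def2-SVP; each reaction energy is taken between the separate, relaxed molecules of the two sides.

At B3LYP/def2-SVP this step's reaction energy is -7.4 kcal/mol; at B3LYP-D3(BJ)/def2-SVP it is -14.2 kcal/mol; the shift is -6.8 kcal/mol.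

Among the 36 steps counted for this class, the median shift is -6.6 kcal/mol and eight of ten fall between -7.4 kcal/mol and -5.2 kcal/mol; among those counted, this step lies inside that span.

For a further step in this class, take 6.6 kcal/mol off the value at B3LYP/def2-SVP, and the result estimates its reaction energy at B3LYP-D3(BJ)/def2-SVP, usually to within 1.4 kcal/mol, as far as that span reaches from the median; such a margin covers the move from one level to the other and says nothing of the error left at the second.

Worked on this step, -7.4 kcal/mol less 6.6 kcal/mol makes -14.0 kcal/mol; the value computed at B3LYP-D3(BJ)/def2-SVP is -14.2 kcal/mol; the difference, 0.2 kcal/mol, is inside the margin.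

How often such an estimate holds was counted on some computed cases of the class; for further cases it may hold less often.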